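We start at the board with the two bonds that have to go in `C[C@]1(C(F)(F)F)C[C@@H:3]2[CH:1]=[N:2][C@@:4]1(C)[N:8]=[N:5]2>>C[C@]1(C(F)(F)F)C[CH:3]=[CH:1][N:2]=[C:4]1C.[N:5]#[N:8]`: C4-N8 breaks and N5-C3 breaks. No new connection between atoms appears on the right of the arrow; everything else is a change of order. C4-N2 rises to a double bond, C3-C1 rises to a double bond, and C1-N2 drops to a single bond. N8-N5 rises to a triple bond and leaves as `N#N`.

Let us read the reactant, `C[C@@:4]12[N:2]=[CH:1][C@@H:3](C[C@]1(C)C(F)(F)F)[N:5]=[N:8]2`, slowly. N5 and N8 form a bridge between C3 and C4, and C1 and N2 form a second bridge between the same two carbons. C4 carries a methyl group, its ring neighbour carries a methyl and a trifluoromethyl group, and a methylene links that carbon to C3. Take the nitrogen bridge away and what remains is `CC1=NC=CC[C@]1(C)C(F)(F)F`, a ring of six atoms.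

One saddle point separates these structures, and we want a number for it. But which number? In which kind of energy, and counted from where? What happens when we go on to zero-point energy, thermal terms and a standard state? How far does the number move when the same geometries go to other methods? What does a continuum solvent do to it?

We need a convention before we write anything down: energies are given in electronic energy at ωB97M-V/def2-TZVP//B3LYP-D3(BJ)/def2-SVP in the gas phase, unless something else is named, and a barrier is counted from the reactant at its lowest located minimum. On that convention, the calculation gives a barrier of 9.6 kcal/mol in electronic energy above the reactant at its lowest located minimum at ωB97M-V/def2-TZVP//B3LYP-D3(BJ)/def2-SVP in the gas phase.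

Now we walk through the kinds of energy, one at a time. With zero-point energy included, the step stands at a barrier of 7.9 kcal/mol in electronic energy with zero-point energy above the reactant at its lowest located minimum at ωB97M-V/def2-TZVP//B3LYP-D3(BJ)/def2-SVP in the gas phase. Enthalpy is next on the board, and there we write a barrier of 8.1 kcal/mol in enthalpy above the reactant at its lowest located minimum at ωB97M-V/def2-TZVP//B3LYP-D3(BJ)/def2-SVP in the gas phase. The free energy of activation is the difference in free energy between the saddle point and the reactant, the quantity that enters the rate expression of transition-state theory. In its plain harmonic form, the step has a barrier of 7.7 kcal/mol in free energy (harmonic, 1 atm) above the reactant at its lowest located minimum at ωB97M-V/def2-TZVP//B3LYP-D3(BJ)/def2-SVP in the gas phase. On the other standard state, we write a barrier of 7.7 kcal/mol in free energy (harmonic, 1 M) above the reactant at its lowest located minimum at ωB97M-V/def2-TZVP//B3LYP-D3(BJ)/def2-SVP in the gas phase. With the low modes handled after Grimme, the step has a barrier of 7.6 kcal/mol in free energy (low modes after Grimme, 1 atm) above the reactant at its lowest located minimum at ωB97M-V/def2-TZVP//B3LYP-D3(BJ)/def2-SVP in the gas phase, and on the other standard state it has a barrier of 7.6 kcal/mol in free energy (low modes after Grimme, 1 M) above the reactant at its lowest located minimum at ωB97M-V/def2-TZVP//B3LYP-D3(BJ)/def2-SVP in the gas phase.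

Next we hold the structures still and change only the electronic method. Keeping the structures of the saddle point and of the minima on both sides as B3LYP-D3(BJ)/def2-SVP gave them, the barrier in electronic energy above the reactant at its lowest located minimum in the gas phase is 6.4 kcal/mol at B3LYP-D3(BJ)/def2-SVP, 5.0 kcal/mol at B3LYP-D3(BJ)/def2-TZVP, 8.9 kcal/mol at M06-2X/6-31G(d), 11.0 kcal/mol at ωB97X-D/def2-SVP and 9.6 kcal/mol at ωB97M-V/def2-TZVP. Each entry can be read against the method that made the geometries. With the functional kept, set against B3LYP-D3(BJ)/def2-SVP, B3LYP-D3(BJ)/def2-TZVP//B3LYP-D3(BJ)/def2-SVP lowers the barrier, counted from the reactant at its lowest located minimum, by 1.3 kcal/mol, both in electronic energy in the gas phase. With the functional changed, set against B3LYP-D3(BJ)/def2-SVP, M06-2X/6-31G(d)//B3LYP-D3(BJ)/def2-SVP raises the barrier, counted from the reactant at its lowest located minimum, by 2.6 kcal/mol, both in electronic energy in the gas phase, and set against B3LYP-D3(BJ)/def2-SVP, ωB97X-D/def2-SVP//B3LYP-D3(BJ)/def2-SVP raises the barrier, counted from the reactant at its lowest located minimum, by 4.6 kcal/mol, both in electronic energy in the gas phase.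

Last comes the medium. For acetonitrile, going from the gas phase to a conductor-like polarizable continuum model of acetonitrile at B3LYP-D3(BJ)/def2-SVP, in electronic energy, raises the barrier, counted from the reactant at its lowest located minimum, by 2.0 kcal/mol, and going from the gas phase to the SMD (solvation model based on density) continuum model of acetonitrile at B3LYP-D3(BJ)/def2-SVP, in electronic energy, raises the barrier, counted from the reactant at its lowest located minimum, by 2.4 kcal/mol. For toluene, going from the gas phase to a conductor-like polarizable continuum model of toluene at B3LYP-D3(BJ)/def2-SVP, in electronic energy, raises the barrier, counted from the reactant at its lowest located minimum, by 1.1 kcal/mol, and going from the gas phase to the SMD (solvation model based on density) continuum model of toluene at B3LYP-D3(BJ)/def2-SVP, in electronic energy, raises the barrier, counted from the reactant at its lowest located minimum, by 1.1 kcal/mol.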